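`C1CC1[C:6]#[N+:9][N-:7][CH:3]=[CH2:2]`

Reading the drawn groups at the reacting atoms: a cyclopropyl ring sits on C6, which carries no hydrogen, C3 carries one hydrogen, and C2 is a methylene end: `C1CC1[C:6]#[N+:9][N-:7][CH:3]=[CH2:2]>>C1CC1[C:6]1=[N:9][N:7]=[CH:3][CH2:2]1`. As drawn, from left to right, this step is a 1,5-electrocyclisation of an N-vinyl nitrile imine.

The reactant `[CH2:2]=[CH:3][N-:7][N+:9]#[C:6]C1CC1` is an open chain of five atoms, C6, N9, N7, C3 and C2, with the cyclopropyl ring attached at one end and hydrogens alone at the other. C6 is triple-bonded to N9, N9 is singly bonded to N7, N7 is singly bonded to C3, and C3 is double-bonded to C2. The formal charges as drawn are plus on N9 and minus on N7, neutral overall. Neither nitrogen bears a hydrogen or any group outside the chain. The cyclopropyl ring is three-membered, joined to C6 by a single bond, and none of its bonds changes.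

Now the bonds. The chain ends are C6 and C2, so C6-C2 is the new bond, the one bond that forms. Nothing breaks as drawn. N7-C3 rises to a double bond. C3-C2 drops to a single bond. C6-N9 goes from triple to double. N7-N9 is drawn single on both sides. No hydrogen changes its atom: C3 keeps its one, C2 its two.

The product `[CH:3]1=[N:7][N:9]=[C:6](C2CC2)[CH2:2]1` is new as a five-membered ring with two adjacent nitrogens, closed by C6-C2 and free of formal charges; C6 is now a ring carbon bearing the cyclopropyl group, and C2 is a ring methylene.

Geometries from B3LYP-D3(BJ)/def2-SVP; on them electronic energies in the gas phase, barriers from the reactant at its lowest located minimum. From B3LYP/def2-SVP to B3LYP-D3(BJ)/def2-SVP this step's barrier goes from 19.1 kcal/mol to 16.5 kcal/mol: by -2.6 kcal/mol. That move has a median of -1.5 kcal/mol in its class (100 steps computed alike) and runs from -2.0 kcal/mol to -0.7 kcal/mol in eight of ten: this step lies under the lower end of that span. For a next step of this class computed alike: add the class's median to the barrier at B3LYP/def2-SVP and allow for 0.8 kcal/mol: in eight of ten or more of these steps the sum lay that near the barrier at B3LYP-D3(BJ)/def2-SVP. On this step itself 19.1 kcal/mol with the median added gives 17.6 kcal/mol, 1.1 kcal/mol from the 16.5 kcal/mol at B3LYP-D3(BJ)/def2-SVP: outside that allowance; without the median added the miss is 2.6 kcal/mol; this step is itself among the 100 steps counted.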